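`CC(C)(C)O[C:7]1=[CH:1][C@H:9](C)[N:8]=[N:5][CH2:3]1`

Start with the ring as drawn, and with what sits on the atoms that will react. The reactant is a ring of six atoms. C7 carries a tert-butoxy group through its oxygen, and C7 shares the ring's carbon-carbon double bond with C1, which bears one hydrogen. Next to C1 stands C9, with a methyl group and one hydrogen. On the other side of C7 stands C3, a methylene. N5 and N8 are joined by a double bond; N8 is bonded to C9, and N5 is bonded to C3.

Here is the step, with labels on the reacting atoms: `CC(C)(C)O[C:7]1=[CH:1][C@H:9](C)[N:8]=[N:5][CH2:3]1>>CC(C)(C)O[C:7](/[CH:1]=[CH:9]/C)=[CH2:3].[N:5]#[N:8]`. As drawn, from left to right, this step is a retro-Diels-Alder loss of dinitrogen from a 3,6-dihydropyridazine to a diene.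

What must change? You can read that off the two sides. C9-N8 breaks and C3-N5 breaks, and with that the ring is open. N5 and N8 leave as dinitrogen, so N5-N8 rises to a triple bond. In the carbon part, C9-C1 rises to a double bond, C7-C3 rises to a double bond, and C1-C7 drops to a single bond. On the right-hand side you now have a chain of the four carbons C3, C7, C1 and C9, with the tert-butoxy group still on C7 and the methyl group still on C9.

So take three questions with you along the path. Where does the transition state lie? How high is the barrier? And do C9-N8 and C3-N5 change together, or one after the other?

You need two conventions for the numbers. The level is B3LYP-D3(BJ)/def2-SVP in the gas phase and the energies are given in electronic energy, unless something else is named; a barrier is counted from the minimum at the reactant end of the path. By bond order is meant the Wiberg bond order in the IAO basis.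

Now watch the two carbon-nitrogen bonds that have to go. At 3% of the stretch of the path in which the bonds change the electronic energy at B3LYP-D3(BJ)/def2-SVP in the gas phase is 3.0 kcal/mol above the minimum at the reactant end of the path, with C9-N8 at 1.60 Å (bond order 0.86), C3-N5 at 1.57 Å (0.89).

Where, then, is the top of the climb? The transition state comes at 27% of the stretch of the path in which the bonds change. Judged by how far the bond changes have come, the transition state is early. How do the two breaking bonds stand against each other there? C9-N8 and C3-N5 are about equally far along at the transition state.

And how high is that top? The climb comes out as a barrier of 8.9 kcal/mol in electronic energy above the minimum at the reactant end of the path at B3LYP-D3(BJ)/def2-SVP in the gas phase. Beside it stands a barrier of 12.0 kcal/mol in electronic energy above the minimum at the reactant end of the path at ωB97M-V/def2-TZVP//B3LYP-D3(BJ)/def2-SVP in the gas phase.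

What about the order of the two bonds over the whole stretch? Along the path C9-N8 and C3-N5 change together. Take each bond on its own as well. C9-N8 is half changed at 34% of the stretch of the path in which the bonds change. C3-N5 is half changed at 35% of that stretch.

Now look at the same two bonds once more, and at the energy beside them. At 97% of the stretch of the path in which the bonds change the electronic energy at B3LYP-D3(BJ)/def2-SVP in the gas phase is 21.3 kcal/mol below the minimum at the reactant end of the path, with C9-N8 at 2.50 Å (bond order 0.05), C3-N5 at 2.53 Å (0.06). At 97% of that stretch the path is not yet at its end: the energy there lies 11.5 kcal/mol above the minimum at the product end of the path. The step has a -32.8 kcal/mol reaction energy in electronic energy between the minima at the two ends of the path at B3LYP-D3(BJ)/def2-SVP in the gas phase.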